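On the diazo side, `COC(=O)[CH:7]=[N+:6]=[N-:2]`, C7 carries one hydrogen and the methyl ester group, and the chain runs on from C7 through N6, which bears the formal positive charge, to the terminal N2, which bears the formal negative charge. On the alkyne side, `c1ccc([C:3]#[CH:1])nc1`, the triple bond joins C1, which carries one hydrogen, to C3, which carries the pyridine ring through the ring carbon next to the ring nitrogen. The product as drawn is `COC(=O)[C@H:7]1[N:6]=[N:2][C:3](c2ccccn2)=[CH:1]1`. Its ring holds five atoms, C7, N6, N2, C3 and C1, with the ester group on C7 and the pyridine ring on C3.

As drawn, from left to right, this step is a 1,3-dipolar cycloaddition of a diazo compound to an alkyne.

Two bonds form. C7-C1 joins the carbon that bears the ester group to the terminal alkyne carbon, and N2-C3 joins the terminal nitrogen to the alkyne carbon that bears the pyridine ring. N6 stays between C7 and N2 in the ring. C7-N6 drops to a single bond. C1-C3, a triple bond in the alkyne, is drawn as a double bond in the ring.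

In this account, energies are given in electronic energy at B3LYP-D3(BJ)/def2-SVP in the gas phase and a barrier is counted from the complex of the two partners, unless something else is named. As for the bonds, the bond orders are of Wiberg's kind, in the IAO basis.

Where on the path does the transition state lie? 30% of the stretch of the path in which the bonds change lies before the transition state. Judged by how far the bond changes have come at the transition state, 28% on average (under 40% early, over 60% late), the transition state is early; the per cent of the stretch says where it lies on the way, which is another measure. The pairs of atoms to read are C7 with C1 and N2 with C3. 30% into the stretch of the path in which the bonds change, the electronic energy at B3LYP-D3(BJ)/def2-SVP in the gas phase stands at 22.4 kcal/mol above the complex of the two partners; C7-C1 is 2.12 Å long (bond order 0.36), N2-C3 is 2.40 Å long (0.22). In the calculation the climb comes out as a barrier of 22.4 kcal/mol at B3LYP-D3(BJ)/def2-SVP in the gas phase, in electronic energy, above the complex of the two partners. The calculation also gives a barrier of 23.9 kcal/mol at ωB97M-V/def2-TZVP//B3LYP-D3(BJ)/def2-SVP in the gas phase, in electronic energy, above the complex of the two partners.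

Do the two new bonds change together or one after the other? Along the path N2-C3 lags behind C7-C1. C7-C1 has made half of its change by 39% of the stretch of the path in which the bonds change, and N2-C3 has made half of its change by 58% of that stretch. The path has a single stage.

How do C7-C1 and N2-C3 stand at a point past the transition state? 73% into the stretch of the path in which the bonds change, the electronic energy at B3LYP-D3(BJ)/def2-SVP in the gas phase stands at 6.4 kcal/mol below the complex of the two partners; C7-C1 is 1.58 Å long (bond order 0.93), N2-C3 is 1.94 Å long (0.69). From the point at 73% of that stretch the energy has 29.8 kcal/mol yet to fall to the minimum at the product end of the path. The step has a reaction energy of -36.2 kcal/mol at B3LYP-D3(BJ)/def2-SVP in the gas phase, in electronic energy, between the minima at the two ends of the path.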